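The bonds you have to make and break stand in this reaction: `Fc1cccc(S[C:4]([O:3][CH2:8][CH:5]=[CH2:2])=[S:7])c1>>Fc1cccc(S[C:4](=[O:3])[S:7][CH2:2][CH:5]=[CH2:8])c1`. Read it from left to right. S7-C2 forms and O3-C8 breaks. Now look at the atoms around them. On the left, C4 carries O3 by a single bond and S7 by a double bond, and O3 holds a three-carbon chain running C8, C5, C2, with its double bond between C5 and C2. On the right, S7 holds that chain through C2, and the double bond of the chain lies between C5 and C8. The sulfur bearing the fluorinated ring keeps its bond to C4 on both sides.

What else has to change? C4-O3 rises to a double bond and S7-C4 drops to a single bond. C8-C5 rises to a double bond and C5-C2 drops to a single bond. Walk round the atoms involved: S7, C4, O3, C8, C5, C2. At the transition state these reacting atoms form a ring of six atoms, in the chair shape.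

As drawn, from left to right, this step is a concerted [3,3] rearrangement of an O-allylic thiono compound to the S-allylic thiolo compound.

So what is open? How high is this step, and when somebody quotes "the barrier", which number do they mean? Before we count, one convention: the setting, unless another is named: electronic energy, ωB97M-V/def2-TZVP//B3LYP-D3(BJ)/def2-SVP, the gas phase; a barrier is measured from the reactant at its lowest located minimum.

How high, then? The calculation arrives at a barrier of 30.7 kcal/mol at ωB97M-V/def2-TZVP//B3LYP-D3(BJ)/def2-SVP in the gas phase, in electronic energy, above the reactant at its lowest located minimum.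

Where else can you start counting? The path has a minimum of its own at the reactant end. Counted from there, the same saddle point carries a barrier of 23.7 kcal/mol at ωB97M-V/def2-TZVP//B3LYP-D3(BJ)/def2-SVP in the gas phase, in electronic energy, above the minimum at the reactant end of the path.

Now hold the structures still and change the level of theory. Keeping the structures of the saddle point and of the minima on both sides as B3LYP-D3(BJ)/def2-SVP gave them, the barrier in electronic energy above the reactant at its lowest located minimum in the gas phase is 26.2 kcal/mol at B3LYP-D3(BJ)/def2-SVP, 26.7 kcal/mol at B3LYP/6-31G(d), 24.4 kcal/mol at B3LYP-D3(BJ)/6-31G(d), 27.8 kcal/mol at PBE0-D3(BJ)/def2-TZVP and 30.7 kcal/mol at ωB97M-V/def2-TZVP.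

How does each of these stand against the level that made the geometries? Take them one at a time. Set against B3LYP-D3(BJ)/def2-SVP, B3LYP/6-31G(d)//B3LYP-D3(BJ)/def2-SVP moves the barrier, counted from the reactant at its lowest located minimum, by 0.5 kcal/mol, which counts as about the same, both in electronic energy in the gas phase. Next, add the dispersion correction to that small basis. Set against B3LYP-D3(BJ)/def2-SVP, B3LYP-D3(BJ)/6-31G(d)//B3LYP-D3(BJ)/def2-SVP lowers the barrier, counted from the reactant at its lowest located minimum, by 1.8 kcal/mol, both in electronic energy in the gas phase. And the third comparison? Set against B3LYP-D3(BJ)/def2-SVP, PBE0-D3(BJ)/def2-TZVP//B3LYP-D3(BJ)/def2-SVP raises the barrier, counted from the reactant at its lowest located minimum, by 1.6 kcal/mol, both in electronic energy in the gas phase.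

And where does the step lead? The path has a reaction energy of -12.7 kcal/mol at B3LYP-D3(BJ)/def2-SVP in the gas phase, in electronic energy, between the minima at the two ends of the path. The step delivers a reaction energy of -13.3 kcal/mol at ωB97M-V/def2-TZVP//B3LYP-D3(BJ)/def2-SVP in the gas phase, in electronic energy, between the minima at the two ends of the path.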